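Every bond stays put on both sides of the step, and the start and end get one and the same drawing. Here is `CN[C:2]([N:3]1[C@:1]2(CC[CH2:5]1)c1ccccc1-c1nc(O)c3nccn3c12)=[O:4]`, compound P, and here is `C(#Cc1nc2c(s1)[CH2:7][N:11]([C:10]([N:8]1CCCC1)=[O:9])[CH2:6]C2)c1ccccc1`, compound Q. In each the step is a turn about the carbon-nitrogen bond of a urea. Both have a carbonyl carbon, C2 in compound P and C10 in compound Q, carrying its oxygen and a pair of nitrogens, and the nitrogen on the moving bond, N3 or N11, sits inside a ring. Both energies and geometries were taken from a neural network potential, OrbMol v2. The rings differ: N3 belongs to a five-membered saturated ring, while N11 belongs to a six-membered ring fused to a thiazole that carries a phenylethynyl group. In compound P, N3 is flanked by C1, a spiro carbon with no hydrogen, tied into a fused aromatic framework that includes a benzene ring, and by C5, a plain methylene. In compound Q, N11 is flanked by C6 and C7, both methylenes; C7 attaches directly to the thiazole, and C6 attaches to another methylene. Take compound P first. The side of O4 of compound P is held by C5 at the start and by C1 at the end. C2-N3 of compound P reads 1.44 Å at the transition state, against 1.38 Å at the start and 1.37 Å at the end. Energies are gas-phase electronic energy, counted from the starting minimum. My notes give a climb of 11.7 kcal/mol to the saddle point for compound P. A single starting conformer stands behind each barrier. The end of compound P lies 3.0 kcal/mol above the start. The potential approximates ωB97M-V with def2-TZVPD. The side of O9 of compound Q is held by C7 at the start and by C6 at the end. C10-N11 of compound Q moves from 1.39 Å through 1.44 Å at the saddle point to 1.39 Å. A turn about C10-N8 of compound Q comes with the motion. Next I write down a 6.2 kcal/mol barrier for compound Q. The second minimum of compound Q sits 2.7 kcal/mol above the first. One saddle point was computed for each molecule, and others may exist. Side by side, I keep looking at the flanks of the moving nitrogen: a spiro carbon and a methylene in compound P, a methylene on each flank in compound Q. The barrier of compound P is 5.5 kcal/mol higher than that of compound Q. The far ends of the ureas differ as well, with a methyl and a hydrogen on the other nitrogen of compound P, and N8 of compound Q locked in a five-membered saturated ring. These are different molecules, so a gap in barrier need not come from the axis alone.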